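Groups on the reacting atoms, straight from the drawing: `O=[N+]([O-])c1ccc([C:4]2=[CH:5][CH2:9][CH:2]=[CH:10][CH2:8]2)cc1>>O=[N+]([O-])c1ccc(-[c:4]2[cH:5][cH:9][cH:2][cH:10][cH:8]2)cc1.[H][H]`. The step drawn here, read from left to right, is a loss of dihydrogen from a cyclohexa-1,4-diene to an arene. The reactant is a six-membered carbon ring whose double bonds are C5-C4 and C10-C2 and whose two methylene carbons are C8 and C9. C4 and C5 lie between those two methylene carbons on one side, C10 and C2 on the other. C4 is the one ring carbon with a substituent: it bears a nitrophenyl group, a benzene ring joined through one carbon, with the nitro group para to that link. The nitro nitrogen carries the formal plus charge and one of its oxygens the formal minus charge, and none of the atoms of that group or of the benzene ring carries a label. C5, C2 and C10 each bear one hydrogen. C8 stands between the substituted C4 and C10; C9 stands between C5 and C2, and neither of those two neighbours has a substituent. Each methylene carbon holds one named hydrogen, H8 on C8 and H9 on C9, plus one unnamed hydrogen.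

Now the changes. Two bonds break, C8-H8 and C9-H9, and one bond forms, H9-H8, which joins a hydrogen from each methylene carbon into the second product, dihydrogen. The four ring bonds C9-C5, C9-C2, C4-C8 and C8-C10, single as drawn in the reactant, gain double-bond character. C5-C4 and C10-C2, double as drawn, give up double-bond character. New in the main product is a second benzene ring, built from C4, C5, C9, C2, C10 and C8, in which C4 still bears the nitrophenyl group and each of the other five carbons bears one hydrogen; the molecule is now a nitrobiphenyl.

Both barriers count from the reactant at its lowest located minimum, at B3LYP-D3(BJ)/def2-SVP in the gas phase, with geometries and harmonic frequencies of that level; in this class one molecule passes through the saddle point. Zero-point energy is what a molecule's vibrations keep at absolute zero; a barrier takes in its change from starting point to saddle point. In electronic energy 46.2 kcal/mol, with zero-point energy 41.7 kcal/mol: this reaction's correction comes to -4.5 kcal/mol. Over 74 counted reactions of the class: a median of -4.6 kcal/mol, -5.0 kcal/mol to -4.4 kcal/mol for four in five. For a further reaction of the class: its electronic barrier less 4.6 kcal/mol, margin 0.4 kcal/mol: enough in at least four of five counted reactions. 46.2 kcal/mol less 4.6 kcal/mol leaves 41.6 kcal/mol; computed: 41.7 kcal/mol; the gap, 0.1 kcal/mol, lies inside the margin.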